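On seeing `[CH:8](=[CH:6]\c1ccccc1)/[CH2:7]N(Cc1ccc(cc1)[C@H]1CN(C)CCC1)C.c1cc2c(cc1)C(=O)[N:2](C2=O)[O:4]>>[CH:8](=[CH:6]\c1ccccc1)/[CH:7]N(Cc1ccc(cc1)[C@H]1CN(CCC1)C)C.c1c2C([N:2]([OH:4])C(=O)c2ccc1)=O`, the forecaster thought that the oxygen-centred radical of the phthalimide oxyl would remove H7 from C7. In kind, the step is a hydrogen atom transfer to the phthalimide N-oxyl radical. The phthalimide oxyl bears its radical oxygen O4 on N2, and the substrate holds H7 on C7, an atom bonded to the amine nitrogen and to C8. The forecaster saw the structures, the changing bonds, the method and what was asked, but no number.

The forecaster reasoned that C7 should be an unusually weak site with both the amine nitrogen and the styryl-type vinyl group on it. The carbon radical left behind would be stabilised by the nitrogen lone pair and would spread through C8 and C6 into the phenyl ring. The forecaster judged the C7-H7 bond to be weaker than the new H7-O4 bond, and it expected a favourable driving force. The forecaster argued that the two carbonyl groups should make the oxyl electron-poor and that it should pull charge from the amine at the transition state. The forecaster concluded that driving force and charge transfer should both keep the electronic barrier down. The forecaster reasoned that little translational entropy should be lost. The forecaster assumed that the lost zero-point energy of the stretching mode would be offset by stiffer low modes, so the free energy barrier should stay close to the electronic one. The forecaster expected a slightly early transition state for an exothermic step. C7-H7 should be stretched only modestly there, while H7-O4 should remain the longer of the two.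

Both geometries and energies come from a neural network potential named OrbMol v2. The potential mimics ωB97M-V/def2-TZVPD. A small network taught on related steps at the potential's target DFT level corrected each electronic energy. Gas-phase free energy (1 atm, 298 K, low modes treated after Grimme) is meant, measured from the two partners' complex. This step has a barrier of 10.0 kcal/mol. The blind forecast of 6.0 kcal/mol for the barrier ended up 4.0 kcal/mol too low. Beside the barrier stands a -12.9 kcal/mol reaction energy, from the first minimum to the last, where the products lie together as one complex. The start is one located arrangement of the partners, in one conformer, which need not be the lowest.

Next come the structures themselves. For the chain from C7 to C6 the computation shows C7-C8 at 1.50 Å at the start of the path, a C7-C8 distance of 1.47 Å in the transition state and a C7-C8 distance of 1.38 Å at the path's product end. Its neighbour C8-C6 comes with C8-C6 measuring 1.33 Å at the path's start, a C8-C6 distance of 1.34 Å at the saddle and a C8-C6 distance of 1.40 Å at the product end of the path. On the oxyl, the nitrogen-oxygen bond appears with N2-O4 measuring 1.25 Å at the path's start, an N2-O4 distance of 1.31 Å at the transition state and an N2-O4 distance of 1.36 Å at the product end.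

The bond that breaks shows C7-H7 measuring 1.11 Å at the start of the path and a C7-H7 distance of 1.23 Å in the transition structure. The forecast of 1.24 Å for C7-H7 proved 0.01 Å too long. On the other side of H7, the new bond to O4 has H7-O4 at 0.98 Å in the path's last minimum and an H7-O4 distance of 1.41 Å in the transition structure. The guess of 1.31 Å for H7-O4 ended up 0.10 Å too short. The saddle point lies below the separated partners. The correction enters the electronic energy only, and the thermal terms are the potential's own.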